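Take the bonds that have to be made and broken between the labelled atoms of this reaction: `CC(=O)[C:4](=O)[C:6](=[O:9])[NH:8]N>>[O+:9]#[C-:6].CC(=O)[C:4](=O)[NH:8]N`. A carbon-nitrogen bond forms, a carbon-carbon bond breaks, a carbon-nitrogen bond breaks and a carbon-oxygen double bond becomes a triple bond: this pattern the step shares with the other members of its class, steps that start from one molecule, all from a public data set, all recomputed at one level. Of a structure only the changing bonds, and which of them have an atom in common, decide on membership; 10 non-hydrogen atoms is the largest member's size.

What do you have at the start? The reactant `CC(=O)[C:4](=O)[C:6](=[O:9])[NH:8]N` is a hydrazide with three carbonyl groups on an unbroken row of carbons. A methyl group stands at one end of the row, the two hydrazide nitrogens at the other. Which atoms react? Look at C6: it is the carbonyl carbon at the nitrogen end, and it has three neighbours, C4, O9 and N8. Its neighbour C4 is a ketone carbon, double-bonded to its own oxygen and also joined to the acetyl carbon. N8 carries one hydrogen and a terminal amino group. What has to happen at C6? It gives up both C6-C4 and N8-C6, and that leaves it bonded to O9 alone. N8-C4 is the new bond, and it joins two atoms that have C6 between them in the reactant. At the saddle point, three of the four labelled atoms form a ring, and the other labelled atom lies outside it. What comes out? Two molecules: carbon monoxide, `[C-:6]#[O+:9]`, with a formal negative charge on C6 and a formal positive charge on O9, and `CC(=O)[C:4](=O)[NH:8]N`, a hydrazide with two carbonyl groups, in which C4 bears N8 directly.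

Both barriers count from the minimum at the reactant end of the path, at B3LYP-D3(BJ)/def2-SVP, with geometries and harmonic frequencies of that level, as an ideal gas at 298.15 K and 1 atm; in this class one molecule passes through the saddle point. Zero-point energy, thermal enthalpy and entropy all change on the way up; the first two changes, and minus the temperature times the third, make the electronic barrier a free energy of activation. This step's barrier is 54.9 kcal/mol in electronic energy and 53.8 kcal/mol in free energy: a correction of -1.1 kcal/mol. Over 61 counted steps of the class: a median correction of -2.4 kcal/mol, -3.4 kcal/mol to -1.4 kcal/mol for four in five; this step's correction lies over that range. An estimate for a further step of the class: its electronic barrier with 2.4 kcal/mol taken off, give or take 1.0 kcal/mol; at least four counted steps in five bear that out. Tried on this step: 54.9 kcal/mol with 2.4 kcal/mol taken off comes to 52.5 kcal/mol; the calculation gives 53.8 kcal/mol: 1.3 kcal/mol off, outside the margin.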